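`C[C@H:5]1[CH-:8][C@@H](O)[N@@H+:6]1C`

Start with what sits on the reacting atoms as drawn: C5 carries a methyl group and one hydrogen, N6 carries a methyl group and one hydrogen, and C8 carries one hydrogen. The step as drawn is `C[C@H:5]1[CH-:8][C@@H](O)[N@@H+:6]1C>>C/[CH:5]=[CH:8]\C(O)[NH:6]C`. In this step a carbon-nitrogen bond breaks and a carbon-carbon single bond becomes a double bond; the steps of its class, steps that start from one molecule, taken from a public data set and computed anew, all share this pattern of bonds between the same elements. Membership goes by the changing bonds and by which of them share an atom, not by what else the molecule bears; the largest member has 10 non-hydrogen atoms.

The reactant is a four-membered ring of three carbons and one nitrogen. It bears two formal charges, a plus and a minus, and the molecule as a whole is neutral. The plus stands on N6, whose ring neighbours are C5 and the carbon that bears the hydroxyl group. The minus stands on C8, whose ring neighbours are C5 and that same hydroxyl-bearing carbon. C5 therefore stands between the two charged atoms, bonded directly to both. The drawing fixes the configuration at three ring atoms: C5, N6 and the hydroxyl-bearing carbon. In this step N6-C5 breaks, which opens the ring, and C8-C5 rises to a double bond. The product, `C/[CH:5]=[CH:8]\C(O)[NH:6]C`, is an open chain with no formal charges, and what is new in it is the double bond between C5 and C8, drawn cis. C5 now bears the methyl group and one hydrogen on that double bond, C8 bears one hydrogen and the hydroxyl-bearing carbon, and N6 is an uncharged amine nitrogen.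

The two barriers are taken from the minimum at the reactant end of the path; one level serves throughout, B3LYP-D3(BJ)/def2-SVP, for geometries and harmonic frequencies too; free energies are for an ideal gas at 1 atm, 298.15 K; in this class one molecule passes through the saddle point. To the electronic barrier are added the changes in zero-point energy and thermal enthalpy and the entropy term, which is minus the temperature times the change in entropy. This step has an electronic barrier of 9.4 kcal/mol; in free energy it stands at 8.8 kcal/mol: a correction of -0.6 kcal/mol. Counted over 74 of the class's steps, the correction has a median of -1.0 kcal/mol; the middle four fifths reach from -1.6 kcal/mol to -0.5 kcal/mol; the step told here lies inside that range. A margin of 0.6 kcal/mol around the electronic barrier less 1.0 kcal/mol took in at least four in five of these steps: keep it for a further step. What the median correction gives here, 8.4 kcal/mol, misses the computed 8.8 kcal/mol by 0.4 kcal/mol: inside the margin.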